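`CC(=O)O/[CH:6]=[CH:3]/[CH:5]=[CH2:9].O=[N+]([O-])[CH:2]=[CH2:1]`

Let us start with the bonds. C9-C2 forms and C6-C1 forms; those are the two new links between the molecules. Inside the diene, C9-C5 drops to a single bond and C3-C6 drops to a single bond, while C5-C3 rises to a double bond. In the other molecule, C2-C1 drops to a single bond.

We write the diene as `CC(=O)O/[CH:6]=[CH:3]/[CH:5]=[CH2:9]`. The acetoxy group stands on C6, and C9 is the plain methylene end. The nitroalkene is `O=[N+]([O-])[CH:2]=[CH2:1]`, with the nitro group on C2 and a methylene end at C1. The methylene end of the diene meets the carbon that bears the nitro group, and the carbon that bears the acetoxy group meets the methylene end of the nitroalkene. The outcome is `CC(=O)O[C@H:6]1[CH:3]=[CH:5][CH2:9][C@H:2]([N+](=O)[O-])[CH2:1]1`, a cyclohexene.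

At the saddle point the reacting atoms form a ring of six, and the approach is exo. That saddle point and the minima on both sides are optimised at B3LYP-D3(BJ)/def2-SVP in the gas phase. Every other level we put on the board is a single point on those same structures.

Now we need a convention for what follows: energies are given in electronic energy at B3LYP-D3(BJ)/def2-SVP in the gas phase, unless something else is named, and a barrier is counted from the separated molecules.

What is open? How many kcal/mol separate the barrier of one level from that of another, when the structures stay put? What does leaving out the dispersion term do, what does the other basis set do, what does the other functional do, and what do both of these do at once?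

We take the shifts one by one, beginning with the level that keeps the basis set and leaves out the correction. In electronic energy in the gas phase, the change from B3LYP-D3(BJ)/def2-SVP to B3LYP/def2-SVP//B3LYP-D3(BJ)/def2-SVP raises the barrier, counted from the separated molecules, by 10.1 kcal/mol. Next we keep the correction and exchange the basis set. In electronic energy in the gas phase, the change from B3LYP-D3(BJ)/def2-SVP to B3LYP-D3(BJ)/def2-TZVP//B3LYP-D3(BJ)/def2-SVP raises the barrier, counted from the separated molecules, by 4.4 kcal/mol. Then we go to the second functional, in the basis set of the geometry. In electronic energy in the gas phase, the change from B3LYP-D3(BJ)/def2-SVP to ωB97X-D/def2-SVP//B3LYP-D3(BJ)/def2-SVP raises the barrier, counted from the separated molecules, by 4.2 kcal/mol. Our final stop pairs that second functional with the other basis set. In electronic energy in the gas phase, the change from B3LYP-D3(BJ)/def2-SVP to ωB97X-D/def2-TZVP//B3LYP-D3(BJ)/def2-SVP raises the barrier, counted from the separated molecules, by 8.3 kcal/mol.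

With the shifts on the board, we write down the barriers themselves, in the same order of levels. How high does the saddle point stand in each case? For this one exo saddle point, with the saddle point and the minima on both sides kept as optimised at B3LYP-D3(BJ)/def2-SVP, the barrier in electronic energy above the separated molecules in the gas phase comes to 10.5 kcal/mol at B3LYP-D3(BJ)/def2-SVP, 20.7 kcal/mol at B3LYP/def2-SVP, 14.9 kcal/mol at B3LYP-D3(BJ)/def2-TZVP, 14.7 kcal/mol at ωB97X-D/def2-SVP and 18.8 kcal/mol at ωB97X-D/def2-TZVP.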